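Start with what sits around the reacting carbon. In `COC[CH2:9][Br:6]` the carbon C9 is a methylene end that carries the bromine Br6 and two hydrogens. Its one carbon neighbour is another methylene group, and that one bears the methoxy oxygen. The other reactant is `[OH-:7]`, a small anion with the formal charge on O7. The products are `COC[CH2:9][OH:7]` and `[Br-:6]`. O7-C9 forms and C9-Br6 breaks, and the negative charge ends on the bromine.

From the structures alone, the forecaster reasoned that a primary carbon should be open to attack from the side opposite the bromine. It reasoned that the ether oxygen one carbon away would pull electrons through the chain and should take the barrier down slightly. The forecaster expected no direct help from that oxygen in pushing out the bromide. The forecaster judged bromide a very good leaving group, and it thought that the new carbon-oxygen bond would be stronger than the carbon-bromine bond given up. The forecaster assumed that the medium would steady the small hydroxide better than the bigger bromide, which should trim the energy released.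

Before any energy is quoted, the convention: the level is ωB97M-V/def2-TZVP//B3LYP-D3(BJ)/ma-def2-SVP (with p functions on hydrogen) in a conductor-like polarizable continuum model of acetonitrile and the energies are given in electronic energy, unless something else is named; a barrier is counted from the separated molecules; the geometries were optimised in that medium too. For the climb to the saddle point the calculation gives a barrier in electronic energy above the separated molecules at ωB97M-V/def2-TZVP//B3LYP-D3(BJ)/ma-def2-SVP (with p functions on hydrogen) in a conductor-like polarizable continuum model of acetonitrile that comes to 5.8 kcal/mol. On that height, the blind forecast of 17.0 kcal/mol for the barrier in electronic energy above the separated molecules at ωB97M-V/def2-TZVP//B3LYP-D3(BJ)/ma-def2-SVP (with p functions on hydrogen) in a conductor-like polarizable continuum model of acetonitrile was 11.2 kcal/mol too high. Across the whole step the computed result is a -55.3 kcal/mol reaction energy in electronic energy between the separate, relaxed molecules of the two sides at ωB97M-V/def2-TZVP//B3LYP-D3(BJ)/ma-def2-SVP (with p functions on hydrogen) in a conductor-like polarizable continuum model of acetonitrile. The blind forecast of -28.0 kcal/mol for the reaction energy in electronic energy between the separate, relaxed molecules of the two sides at ωB97M-V/def2-TZVP//B3LYP-D3(BJ)/ma-def2-SVP (with p functions on hydrogen) in a conductor-like polarizable continuum model of acetonitrile was 27.3 kcal/mol too high.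

So much for one number; the same saddle point can be quoted in other ways. What is the starting point of the count? Hydroxide and the bromide can pair up ahead of the substitution, and taking that pair as the zero leaves a barrier in electronic energy above the complex of the two partners at ωB97M-V/def2-TZVP//B3LYP-D3(BJ)/ma-def2-SVP (with p functions on hydrogen) in a conductor-like polarizable continuum model of acetonitrile that comes to 7.9 kcal/mol. With the method used for the geometries, the barrier in electronic energy at B3LYP-D3(BJ)/ma-def2-SVP (with p functions on hydrogen) in a conductor-like polarizable continuum model of acetonitrile counted from the complex of the two partners and that counted from the separated molecules lie 0.3 kcal/mol apart, which counts as about the same. One caution: in a basis of this size each partner borrows the other's basis functions once the two are close, which lowers the complex and the transition state by a few kcal/mol against the separated molecules (basis-set superposition).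

Next comes the method. The structures stay as they are and only the energy is evaluated again: on the geometries optimised at B3LYP-D3(BJ)/ma-def2-SVP (with p functions on hydrogen), the saddle point's and those of the minima on both sides, the barrier in electronic energy above the separated molecules in a conductor-like polarizable continuum model of acetonitrile comes to 8.1 kcal/mol at B3LYP-D3(BJ)/ma-def2-SVP (with p functions on hydrogen), 2.6 kcal/mol at B3LYP-D3(BJ)/def2-TZVP, 4.7 kcal/mol at PBE0-D3(BJ)/def2-TZVP, 7.6 kcal/mol at ωB97X-D/def2-TZVP and 5.8 kcal/mol at ωB97M-V/def2-TZVP.

Last comes the surroundings, set against the bare molecules. For the medium of the geometries, going from the gas phase to a conductor-like polarizable continuum model of acetonitrile at B3LYP-D3(BJ)/ma-def2-SVP (with p functions on hydrogen), both on the geometries optimised in a conductor-like polarizable continuum model of acetonitrile, in electronic energy, raises the barrier, counted from the separated molecules, by 31.8 kcal/mol. Two other media were tried on the same structures: going from the gas phase to a conductor-like polarizable continuum model of dichloromethane at B3LYP-D3(BJ)/ma-def2-SVP (with p functions on hydrogen), both on the geometries optimised in a conductor-like polarizable continuum model of acetonitrile, in electronic energy, raises the barrier, counted from the separated molecules, by 29.0 kcal/mol, and going from the gas phase to a conductor-like polarizable continuum model of water at B3LYP-D3(BJ)/ma-def2-SVP (with p functions on hydrogen), both on the geometries optimised in a conductor-like polarizable continuum model of acetonitrile, in electronic energy, raises the barrier, counted from the separated molecules, by 32.3 kcal/mol.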